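`C[N+:6]([B-:3](F)(F)[CH2:9][C:8](c1c(F)c(F)c(F)c(F)c1F)=[CH2:5])=[CH2:4]`

We begin with the ring of six reacting atoms, N6, B3, C9, C8, C5 and C4, and we write them out in the starting structure, `C[N+:6]([B-:3](F)(F)[CH2:9][C:8](c1c(F)c(F)c(F)c(F)c1F)=[CH2:5])=[CH2:4]`. Let us walk round it slowly with a marker. C4 is a methylene end, double-bonded to N6. N6 bears a methyl group and the plus sign, and it is bonded to B3. B3 bears two fluorines and the minus sign, and it holds C9. C9 is joined to C8, which carries the pentafluorophenyl group, and C8 is double-bonded to the second methylene end, C5.

Now we put the whole change on the board: `C[N+:6]([B-:3](F)(F)[CH2:9][C:8](c1c(F)c(F)c(F)c(F)c1F)=[CH2:5])=[CH2:4]>>C[N:6]([B:3](F)F)[CH2:4][CH2:5][C:8](c1c(F)c(F)c(F)c(F)c1F)=[CH2:9]`. C5-C4 forms and C9-B3 breaks. C8-C9 rises to a double bond, while C5-C8 and N6-C4 each drop to a single bond. In the product, `[CH2:9]=[C:8]([CH2:5][CH2:4][N:6](C)[B:3](F)F)c1c(F)c(F)c(F)c(F)c1F`, a two-carbon chain of C4 and C5 runs from N6 to C8, B3 keeps its two fluorines and its bond to N6, and C9 has become the methylene end on C8.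

Two paths lead from this one starting structure to this one product, and they change the same bonds. We tell them apart by name: the allyl shift over the chair and the allyl shift over the boat. At the saddle point of the one, the six atoms lie roughly as in the chair form of cyclohexane; at the saddle point of the other, roughly as in its boat form. That leaves us with open questions. How high is each barrier? How far have the changing bonds come at each saddle point? And which distances differ between the two?

We need a scale for progress, so we fix that now: by bond order is meant the Wiberg bond order in the IAO basis, at B3LYP-D3(BJ)/def2-SVP. We take the chair path to its saddle point. The optimised structure there has lengths of 2.09 Å for C5-C4 and 1.79 Å for C9-B3 at the transition state of the allyl shift over the chair path. As for progress, the two forming and breaking bonds have made 36% of their change in bond order on average.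

Now we redraw the ring for the boat and walk along that path in the same way. The computed structure has lengths of 2.10 Å for C5-C4 and 1.90 Å for C9-B3 at the transition state of the allyl shift over the boat path. Here the two forming and breaking bonds have made 42% of their change in bond order on average.

With both saddle points on the board, we turn to the energies, and one convention serves for all of them: unless something else is named, barriers are counted from the reactant at its lowest located minimum and given in electronic energy, in the gas phase, at ωB97M-V/def2-TZVP//B3LYP-D3(BJ)/def2-SVP. As computed, from the allyl shift over the chair path to the allyl shift over the boat path the barrier in electronic energy above the reactant at its lowest located minimum at ωB97M-V/def2-TZVP//B3LYP-D3(BJ)/def2-SVP in the gas phase goes up by 8.9 kcal/mol, from 11.1 kcal/mol to 20.0 kcal/mol. For the fork as a whole, the allyl shift over the chair path is favoured over the allyl shift over the boat path, of the paths computed. Both paths arrive at the same product, and in the calculation the reaction energy in electronic energy between the reactant and the product, each at its lowest located minimum at ωB97M-V/def2-TZVP//B3LYP-D3(BJ)/def2-SVP in the gas phase on the allyl shift over the chair path, -23.2 kcal/mol, and that on the allyl shift over the boat path, -22.9 kcal/mol, are about the same.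

Let us go back to the two saddle points and take one question at a time. How evenly do the forming and breaking bonds share the change? Here the synchronicity at the transition state of the allyl shift over the chair path, 0.80, is smaller than that at the transition state of the allyl shift over the boat path, 0.92. Where does each saddle point stand along its path? We find that the transition state of the allyl shift over the chair path is early, and the transition state of the allyl shift over the boat path is central. Now the two drawn bonds, one by one. For the forming bond, C5-C4 at the transition state of the allyl shift over the chair path, 2.09 Å, and that bond at the transition state of the allyl shift over the boat path, 2.10 Å, are about the same. For the breaking bond, C9-B3 at the transition state of the allyl shift over the chair path, 1.79 Å, is shorter than that bond at the transition state of the allyl shift over the boat path, 1.90 Å.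

Does the barrier go along with the C9-B3 distance in this pair?

In this pair the lower barrier in electronic energy above the reactant at its lowest located minimum at ωB97M-V/def2-TZVP//B3LYP-D3(BJ)/def2-SVP in the gas phase goes with the shorter C9-B3 distance at the transition state.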